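Two bonds have to form and two have to break in `C[C@H:8](c1ncco1)[OH:9].C1CC[C:7](=[O:3])C1>>C[C:8](c1ncco1)=[O:9].C1CC[CH:7]([OH:3])C1`: H8-C7 and H9-O3 form, H8-C8 and O9-H9 break. Both hydrogens leave the alcohol `C[C@@H:8]([OH:9])c1ncco1` and both arrive on the ketone `[O:3]=[C:7]1CCCC1`. H8 passes from carbon to carbon, from C8 to C7, and H9 passes from oxygen to oxygen, from O9 to O3. In the alcohol, C8 carries four groups as drawn: a methyl group, H8, O9 and an oxazole ring, a five-membered ring with one nitrogen and one oxygen, joined through the ring carbon that lies between those two atoms. These four groups differ, and C8 is a stereocentre. With H8 and H9 lost from this partner, C8-O9 rises to a double bond and `C[C:8](=[O:9])c1ncco1` results, a ketone in which C8 bears the methyl group and the oxazole ring and is a stereocentre no longer. In the other partner, C7 is the carbonyl carbon of a five-membered ring of carbon atoms, and O3 is its oxygen. With H8 taken up at C7 and H9 at O3, C7-O3 drops to a single bond and `[OH:3][CH:7]1CCCC1` results, an alcohol in which C7 carries the former H8 and the hydroxyl group made of O3 and the former H9. The oxazole ring, the methyl group and the five-carbon ring keep all their bonds as drawn, and only the six bonds at C7, C8, O3, O9, H8 and H9 change. One alcohol and one ketone enter, and one ketone and one alcohol come out. The step has one saddle point, between the complex of the two partners and the two products.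

Each number in a solvent rests on single points at the gas-phase geometries, in electronic energy at B3LYP-D3(BJ)/def2-SVP, and is set against the gas phase; the barrier is counted from the complex of the two partners; up to 0.5 kcal/mol counts as about the same. For the passage of H8 and H9 the calculation finds a barrier of 34.2 kcal/mol in the gas phase. In acetonitrile the conductor-like model lowers the barrier by 0.5 kcal/mol and SMD lowers it by 0.6 kcal/mol: the first counts as about the same as in the gas phase. In toluene the conductor-like model lowers the barrier by 0.3 kcal/mol and SMD lowers it by 0.1 kcal/mol: both count as about the same as in the gas phase. Acetonitrile and toluene leave the barrier about where the other does, 0.2 kcal/mol apart, both in the conductor-like model. Charges are IAO charges. The named atoms are the alcohol carbon C8 with its oxygen O9, the carbonyl carbon C7 with its oxygen O3, and the hydrogens the former H8 and H9, and at them H8-C7 and H9-O3 form, H8-C8 and O9-H9 break, C8-O9 rises to a double bond and C7-O3 drops to a single bond. The named atoms bear about as much charge, whatever its sign, at the transition state as at the reactant end of the path. Take 100 steps computed alike whose named atoms bear about as much charge, signs aside, at the transition state: acetonitrile in the conductor-like model lowers the barrier in 47 of them, leaves it about the same in 35 and raises it in 18; this step is among the 35 with about the same barrier; in SMD acetonitrile lowers this step's barrier.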